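Which groups sit on the reacting atoms? The reaction as drawn is `COC[C:6]1=[CH:5][CH:3]=[CH:9][C@:7]1(C)[C:8](=O)OC>>COC[C@@:6]1([C:8](=O)OC)[CH:5]=[CH:3][CH:9]=[C:7]1C`. In the reactant, C7 carries a methyl group and a methyl ester, and C8 is the carbonyl carbon of that ester, bonded to a carbonyl oxygen and a methoxy oxygen. C6, next to C7 in the ring, carries a methoxymethyl group, attached through its methylene carbon.

As drawn, from left to right, this step is a [1,5]-sigmatropic shift of an acyl group around a cyclopentadiene ring.

What does the ring of the reactant look like? It holds five carbon atoms in the sequence C6, C5, C3, C9, C7, and C7 closes the ring by its bond to C6. Two double bonds are drawn in it, one between C6 and C5 and one between C3 and C9. C5, C3 and C9 each bear one hydrogen. C7 is the saturated carbon of the ring: it has four carbon neighbours and is drawn as a stereocentre.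

Which bonds to the ester carbon change? C8-C7 breaks. C8-C6 forms in the same step. The ester group itself keeps both of its oxygen atoms.

What happens to the bonds inside the ring? C6-C5 drops to a single bond. C3-C9 drops to a single bond as well. C7-C9 rises to a double bond. C5-C3 rises to a double bond as well.

What is new in the product? C6 is now the saturated carbon of the ring and the stereocentre, and it bears both the methoxymethyl group and the methyl ester. C7 now bears the methyl group alone and belongs to a ring double bond.

Gas phase, electronic energies, barriers from the reactant at its lowest located minimum; the geometries come from B3LYP-D3(BJ)/def2-SVP.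

The barrier of this step: 29.4 kcal/mol at B3LYP-D3(BJ)/def2-SVP; 29.9 kcal/mol at B3LYP-D3(BJ)/def2-TZVP; the move, +0.5 kcal/mol.

The 136 steps of its class computed alike show +0.3 kcal/mol in the median for that change, eight of ten between -0.4 kcal/mol and +0.8 kcal/mol: this step lies inside that span.

Between B3LYP-D3(BJ)/def2-SVP and B3LYP-D3(BJ)/def2-TZVP the class's median move is small, +0.3 kcal/mol: on a next step of this class computed alike it is the allowance that counts: 0.7 kcal/mol around the barrier at B3LYP-D3(BJ)/def2-SVP with the median added, as in eight of ten or more of these steps.

On this step itself 29.4 kcal/mol with the median added gives 29.7 kcal/mol, 0.2 kcal/mol from the 29.9 kcal/mol at B3LYP-D3(BJ)/def2-TZVP: within that allowance; with nothing added the two barriers lie 0.5 kcal/mol apart; this step is one of the 136 steps counted.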